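What could the forecaster see, and what not? It saw the drawn structures, the list of changing bonds, the level and the medium. It saw no number from the calculation.

What do the structures show? The reactant is `C[C:2](C)=[C:5](O)[C:9](=O)[CH3:1]` and the product is `C[C:2](C)([C:5](O)=[C:9]=O)[CH3:1]`. In the reactant the methyl carbon C1 is bonded to the carbonyl carbon C9. In the product it is bonded to C2. Between the two pictures C1-C9 breaks and C1-C2 forms. In the reactant C2 and C5 are drawn with a double bond, and in the product the double bond is drawn between C5 and C9. The reacting atoms C1, C2, C5 and C9 form a ring of four atoms at the transition state. No hydrogen changes its partner.

How did the forecaster reason toward a barrier? The forecaster reasoned that a methyl group would be a poor migrating group. It thought that such a group would have nothing to stabilise a bridging arrangement. The forecaster argued that the neighbouring methyl groups and the hydroxyl group could help only in part, and it thought that they could not make up for the lost acyl-methyl bond. The forecaster judged the product to be above the reactant in energy, so it expected a very high barrier.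

How did it picture the transition state? The forecaster pictured both partial bonds as long. It expected the forming bond to be slightly shorter than the breaking one, because it thought that the transition state would lean toward the product. The forecaster judged the geometry to be close to symmetric, so it guessed a central transition state.

What does the geometry of the saddle point look like? The calculation gives lengths of 2.25 Å for C1-C2 and 2.04 Å for C1-C9 at the transition state.

What do the bond orders say? A word on terms: by bond order is meant the Wiberg bond order in the IAO basis, by charge the IAO charge, at B3LYP-D3(BJ)/def2-SVP on the data set's geometries. The calculation gives a C1-C2 bond order of 0.38 at the transition state and a C1-C9 bond order of 0.44. On the two bonds as a pair: on average the two forming and breaking bonds stand at 47% of their change in bond order. Along the carbon chain it gives a C5-C9 bond order of 1.41 and a C5-C2 bond order of 1.21.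

How high is the barrier? On the convention: the level is B3LYP-D3/TZVP in the gas phase and the energies are given in electronic energy, unless something else is named; a barrier is counted from the reactant as the data set optimised it on its own. The RGD1 data set reports no path followed from this saddle point at a DFT level; it assigned the saddle point to this reaction with a trained classifier; the energies, at B3LYP-D3/TZVP, are the set's own, and the bond orders and charges are ours, at B3LYP-D3(BJ)/def2-SVP on the set's geometries. The calculation gives an 89.1 kcal/mol barrier in electronic energy at B3LYP-D3/TZVP in the gas phase (above the reactant as the data set optimised it on its own). For the two sides it gives a reaction energy in electronic energy at B3LYP-D3/TZVP in the gas phase (between the molecules of the two sides, each as the data set optimised it on its own) that comes to 20.9 kcal/mol. For the back reaction it gives a reverse barrier of 68.2 kcal/mol in electronic energy at B3LYP-D3/TZVP in the gas phase (above the product as the data set optimised it on its own).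

What became of the forecast, item by item? On the barrier: the blind forecast of 65.0 kcal/mol for the barrier in electronic energy at B3LYP-D3/TZVP in the gas phase (above the reactant as the data set optimised it on its own) was 24.1 kcal/mol too low. On the forming bond: the blind forecast of 2.05 Å for C1-C2 at the transition state was 0.20 Å too short. On the breaking bond: the forecast of 2.12 Å for C1-C9 was 0.08 Å too long, which counts as a hit. On the position of the saddle point: the blind forecast that the transition state would be central holds: the saddle point is central.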